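Looking at `C=[C:2](C)[C:4](=O)O.C[NH:6]C>>C[N:6](C)[C:4](=O)O.C=[CH:2]C`, the forecaster pictured a single exchange across four centres. Partner A is `C[NH:6]C`, which bears N6 and H6, and partner B is `C=[C:2](C)[C:4](=O)O`, which bears C2 and C4. Read from the drawing, H6-C2 and N6-C4 form, and N6-H6 and C4-C2 break. The atoms N6, H6, C2 and C4 are the reacting atoms, and at the transition state they form a ring of four atoms.

The forecaster reasoned that a cyclic arrangement of four atoms would be a costly one. It thought that overlap along the moving hydrogen would be poor. The forecaster judged C4-C2 to be a strong single bond to a carbonyl carbon, with nothing weak or polarized about it that would lend it to such a shuffle. The carbonyl group should help slightly by making C4 electrophilic toward the nitrogen lone pair. The forecaster concluded that the barrier would sit in the range of neutral four-centre carbon-carbon cleavages.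

The same reasoning went on to the geometry. H6 should be shared between N6 and C2 at the saddle point. The forecaster reasoned that C4-C2 would need to be substantially broken before C2 could accept H6. The transfer of the hydrogen should therefore be reasonably advanced. The forecaster judged the reaction to be modestly exothermic, since a strong bond of carbon to hydrogen and an amide-like bond of carbon to nitrogen would replace a carbon-carbon bond and a bond of nitrogen to hydrogen. That balance and the heavy reorganization of bonds should put the transition state in a central position on the path.

The calculation starts from the saddle point itself, which has a single imaginary frequency of 1632i cm-1. The path has a single stage. Of the stretching of the four forming and breaking bonds in the imaginary mode, H6-C2 makes up 61%, and of the stretching of the four forming and breaking bonds in the imaginary mode, N6-H6 makes up 38%.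

The hydrogen comes next. On the nitrogen side, the bond goes from an N6-H6 distance of 1.02 Å at the reactant end of the path to an N6-H6 distance of 1.22 Å at the transition state. The forecast of 1.35 Å for N6-H6 is 0.13 Å longer than the calculated value. On the carbon side, the optimised structure has an H6-C2 distance of 1.51 Å, with an H6-C2 distance of 1.10 Å at the product end of the path as its end point. The blind forecast of 1.45 Å for H6-C2 at the transition state is 0.06 Å shorter than the calculated value and counts as a hit.

The bonds between the heavy atoms have their own distances. The new bond to nitrogen stands at an N6-C4 distance of 1.57 Å, on the way to an N6-C4 distance of 1.36 Å at the product end of the path. The bond that opens spans a C4-C2 distance of 1.49 Å at the reactant end of the path and then a C4-C2 distance of 2.09 Å at the transition state.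

How far each bond has come is a matter of bond orders. Here the bond orders are of Wiberg's kind, in the IAO basis and the charges are IAO charges, at B3LYP-D3(BJ)/def2-SVP. The bond order of H6-C2 at the transition state, 0.30, is smaller than that of N6-C4, 0.77, and the bond order of C4-C2 at the transition state, 0.36, is smaller than that of N6-H6, 0.50. N6-C4 has made 64% of its change in bond order at the transition state, and C4-C2 has made 64% of its change in bond order. N6-H6 has made 45% of its change in bond order, and H6-C2 has made 32% of its change in bond order. The four forming and breaking bonds have made 51% of their change in bond order on average. The blind forecast that the transition state would be central holds: the transition state is central.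

The charges include -0.38 e on N6 at the reactant end of the path and -0.18 e on N6 at the transition state. The same comparison at the carbon that receives the hydrogen gives -0.01 e on C2 at the reactant end of the path and -0.22 e on C2 at the transition state.

The frontier orbitals of the two molecules come into view as well, with the HOMO of partner A at -5.9 eV at B3LYP-D3(BJ)/def2-SVP and the LUMO of partner B at -1.3 eV at B3LYP-D3(BJ)/def2-SVP. The gap from the HOMO of partner B to the LUMO of partner A at B3LYP-D3(BJ)/def2-SVP, 9.1 eV, is larger than the gap from the HOMO of partner A to the LUMO of partner B at B3LYP-D3(BJ)/def2-SVP, 4.5 eV.

That leaves the energies. The level is M06-2X/def2-TZVP//B3LYP-D3(BJ)/def2-SVP in the gas phase and the energies are given in electronic energy, unless something else is named; a barrier is counted from the complex of the two partners. Reaching the shape of the saddle point has its price for each molecule: the electronic distortion energy of partner A at B3LYP-D3(BJ)/def2-SVP in the gas phase, 18.7 kcal/mol, is smaller than that of partner B, 76.5 kcal/mol. Once distorted, the two partners meet with an electronic interaction energy of -34.2 kcal/mol between the two distorted partners at the transition state at B3LYP-D3(BJ)/def2-SVP in the gas phase. The two ends of the path are separated by a -9.6 kcal/mol reaction energy in electronic energy between the minima at the two ends of the path at M06-2X/def2-TZVP//B3LYP-D3(BJ)/def2-SVP in the gas phase. For the height of the saddle point, the calculation gives a 61.1 kcal/mol barrier in electronic energy above the separated molecules at B3LYP-D3(BJ)/def2-SVP in the gas phase. The climb to the same saddle point comes out as a 70.8 kcal/mol barrier in electronic energy above the complex of the two partners at M06-2X/def2-TZVP//B3LYP-D3(BJ)/def2-SVP in the gas phase. The blind forecast of 60.0 kcal/mol for the barrier in electronic energy above the complex of the two partners at M06-2X/def2-TZVP//B3LYP-D3(BJ)/def2-SVP in the gas phase lies 10.8 kcal/mol under the calculated value.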